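`[CH:6]#[N+:9][CH2-:8].CO[C:7](C)=[CH2:5]`

Student: I have one saddle point for this cycloaddition; what barrier do I quote when the energy is taken at other levels?

Tutor: Begin with the bonds. C6-C7 forms and C8-C5 forms, and these are the two new bonds of the step. The partners are `[CH:6]#[N+:9][CH2-:8]`, a chain of three atoms C6, N9 and C8 with a formal positive charge on N9 and a formal negative charge on C8, and `[CH2:5]=[C:7](C)OC`, whose C7 bears a methyl and a methoxy group while C5 is a plain methylene end. C7-C5 drops to a single bond, and C6-N9 drops from a triple to a double bond. With both ends of the chain tied to the two alkene carbons, a ring closes, and the product `CO[C@@]1(C)C=NCC1` is a five-membered ring as drawn. The labelled equation is `[CH:6]#[N+:9][CH2-:8].CO[C:7](C)=[CH2:5]>>CO[C@@:7]1(C)[CH:6]=[N:9][CH2:8][CH2:5]1`.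

The saddle point and the minima on both sides were optimised at B3LYP-D3(BJ)/def2-SVP, and each further level is a single point on those geometries. Two questions stay open. How high is the barrier at each level? How much does each level differ from the geometry's own?

A convention comes before any energy: barriers are counted from the separated molecules; unless something else is named they are given in electronic energy, in the gas phase, at B3LYP-D3(BJ)/def2-SVP. The geometry's own level yields a 10.7 kcal/mol barrier in electronic energy above the separated molecules at B3LYP-D3(BJ)/def2-SVP in the gas phase. Leaving out the dispersion term, one finds a 17.2 kcal/mol barrier in electronic energy above the separated molecules at B3LYP/def2-SVP//B3LYP-D3(BJ)/def2-SVP in the gas phase. With the other basis set the calculation gives a 12.5 kcal/mol barrier in electronic energy above the separated molecules at B3LYP-D3(BJ)/def2-TZVP//B3LYP-D3(BJ)/def2-SVP in the gas phase. Next comes a 9.9 kcal/mol barrier in electronic energy above the separated molecules at PBE0-D3(BJ)/def2-SVP//B3LYP-D3(BJ)/def2-SVP in the gas phase. The remaining level returns a 13.1 kcal/mol barrier in electronic energy above the separated molecules at ωB97X-D/def2-SVP//B3LYP-D3(BJ)/def2-SVP in the gas phase.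

Now the differences, in the same order of levels. As for the dispersion term, at B3LYP-D3(BJ)/def2-SVP, in electronic energy, the D3(BJ) dispersion term lowers the barrier, counted from the separated molecules, by 6.5 kcal/mol. Set against B3LYP-D3(BJ)/def2-SVP, B3LYP-D3(BJ)/def2-TZVP//B3LYP-D3(BJ)/def2-SVP raises the barrier, counted from the separated molecules, by 1.8 kcal/mol, both in electronic energy in the gas phase. Set against B3LYP-D3(BJ)/def2-SVP, PBE0-D3(BJ)/def2-SVP//B3LYP-D3(BJ)/def2-SVP moves the barrier, counted from the separated molecules, by 0.9 kcal/mol, which counts as about the same, both in electronic energy in the gas phase. Set against B3LYP-D3(BJ)/def2-SVP, ωB97X-D/def2-SVP//B3LYP-D3(BJ)/def2-SVP raises the barrier, counted from the separated molecules, by 2.4 kcal/mol, both in electronic energy in the gas phase.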